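`CC/[CH:2]=[N+:6](/C)[O-:8].FC(F)C[C:7]#[CH:1]>>CC[C@H:2]1[N:6](C)[O:8][C:7](CC(F)F)=[CH:1]1`

`CC/[CH:2]=[N+:6](/C)[O-:8].FC[C:7]#[CH:1]>>CC[C@@H:2]1[N:6](C)[O:8][C:7](CF)=[CH:1]1`

The two reactions drawn here belong to one class: read from left to right, each is a 1,3-dipolar cycloaddition of a nitrone to an alkyne.

The single change between the two reactions sits on the alkyne: the difluoromethyl member has a difluoromethyl group where the fluoro member has a fluorine atom. That group hangs on the methylene carbon joined to C7, so it stands one carbon away from a reacting atom and takes no part in the bond changes itself. The nitrone is the same in both: C2 carries an ethyl group and a hydrogen and is double-bonded to N6, which carries a methyl group and O8. N6 has the formal positive charge and O8 the formal negative charge. Each alkyne is terminal: C1 carries a hydrogen, and C7 carries the methylene carbon. Two bonds form, C2-C1 and O8-C7. C2-N6 drops to a single bond, and C1-C7, a triple bond in the alkyne, drops to a double bond. The products are neutral rings of five atoms: C2, N6, O8, C7 and C1. In the product of the difluoromethyl member, C7 carries the methylene carbon with its difluoromethyl group; in the product of the fluoro member, C7 carries a fluoromethyl group.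

The two barriers have the same kind of zero: the separated molecules; which barrier is the lower is said only for gaps over 1.0 kcal/mol; the geometries come from the gas phase for both media; the kind of energy and the level stay the same throughout: electronic energy, at B3LYP-D3(BJ)/def2-SVP.

The difluoromethyl member comes to a barrier of 5.8 kcal/mol in the gas phase, the fluoro member to one of 5.6 kcal/mol; the gap, 0.2 kcal/mol, is too close to call.

In a conductor-like polarizable continuum model of acetonitrile the calculation gives 10.6 kcal/mol for the difluoromethyl member and 9.5 kcal/mol for the fluoro member, a gap of 1.1 kcal/mol with the fluoro member as the lower.

The barriers move by +4.8 kcal/mol for the difluoromethyl member and by +3.9 kcal/mol for the fluoro member between the gas phase and the conductor-like model of acetonitrile; the fluoro member's barrier less the difluoromethyl member's makes a gap of -0.2 kcal/mol before the change and of -1.1 kcal/mol after, a move of 0.9 kcal/mol.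

For the 266 pairs counted in this class, which 274 reactions make up, 4.0 kcal/mol is the median size of a barrier's move and 0.4 kcal/mol that of a gap's; eight of ten gaps move by 0.8 kcal/mol or less; of the 183 pairs whose gap is called in the gas phase, the order in the conductor-like model of acetonitrile is the same in 162, the reverse in 1 and too close to call in 20; this pair is one of those counted.

Should a further pair of this class come up, carry the gap over from the gas phase to the conductor-like model of acetonitrile unchanged and allow 0.8 kcal/mol, which covers eight cases of ten; a single barrier is another matter: its median move, 4.0 kcal/mol, is at least twice the gap's, 0.4 kcal/mol; how true the continuum model is lies outside these numbers.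

This pair's own move of the gap, 0.9 kcal/mol, lies beyond the 0.8 kcal/mol that covers eight cases of ten; and an order that cannot be called in the gas phase is called in the conductor-like model of acetonitrile: the lower barrier is the fluoro member's.

How often such an estimate holds was counted on some computed cases of the class; for further cases it may hold less often.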